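`COC(=O)[C:5](C)=[N+:6]=[N-:7].COC(=O)C[C:8]#[C:9]C`

Start with the ring of five atoms in which the bonds change: C5, N6, N7, C8 and C9. You have all of them in the reaction as drawn: `COC(=O)[C:5](C)=[N+:6]=[N-:7].COC(=O)C[C:8]#[C:9]C>>COC(=O)C[C:8]1=[C:9](C)[C@:5](C)(C(=O)OC)[N:6]=[N:7]1`. The step drawn here, read from left to right, is a 1,3-dipolar cycloaddition of a diazo compound to an alkyne.

Now read the left side with me. In the diazo compound, C5 carries a methyl group and an ester group, and it is double-bonded to N6, which is double-bonded in turn to the terminal N7. N6 has the formal positive charge, N7 the formal negative one. In the alkyne, C8 and C9 share a triple bond. C9 carries a methyl group; C8 carries a methylene group, and that leads on to another ester group.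

What must change to reach the right side? Two bonds form: C5-C9 and N7-C8. Count round the atoms and you see that this closes the ring. C5-N6 drops to a single bond, and C9-C8 goes from triple to double. On the right, C5 holds four single bonds: to N6, to C9, to its methyl group and to its ester group.

So what is open? You want to know how the energy runs along the path and where its top stands. A word on the numbers: energies are given in electronic energy at B3LYP-D3(BJ)/def2-SVP in the gas phase and a barrier is counted from the complex of the two partners, unless something else is named. Also, bond orders are Wiberg bond orders in the IAO basis.

Now walk the path from the reactant end, and watch the gap between C5 and C9 and the gap between N7 and C8. In the calculation, 25% of the way along the stretch of the path in which the bonds change, the electronic energy at B3LYP-D3(BJ)/def2-SVP in the gas phase lies 24.7 kcal/mol above the complex of the two partners; C5-C9 measures 2.41 Å (bond order 0.18), N7-C8 measures 2.27 Å (0.20).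

Where does the transition state lie? The transition state is reached at 34% of the stretch of the path in which the bonds change. How high is that top? The calculation finds a barrier that comes to 26.0 kcal/mol above the complex of the two partners, in electronic energy at B3LYP-D3(BJ)/def2-SVP in the gas phase. Beside it stands a barrier that comes to 27.3 kcal/mol above the complex of the two partners, in electronic energy at ωB97M-V/def2-TZVP//B3LYP-D3(BJ)/def2-SVP in the gas phase.

Is this transition state early or late? Early or late is judged here by the bond orders: on average the two forming bonds have come 28% of their way at the transition state (early under 40%, late over 60%), which makes it early; the place on the way, in per cent of the stretch, is a second measure. Along the path the bonds change in one stage.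

What do C5-C9 and N7-C8 look like towards the close of the stretch? 98% of the way along the stretch of the path in which the bonds change, the electronic energy at B3LYP-D3(BJ)/def2-SVP in the gas phase lies 23.8 kcal/mol below the complex of the two partners; C5-C9 measures 1.60 Å (bond order 0.93), N7-C8 measures 1.50 Å (1.02). Note that at 98% of that stretch the path is not yet at its end: the energy there lies 11.8 kcal/mol above the minimum at the product end of the path. The step has a reaction energy that comes to -35.6 kcal/mol between the minima at the two ends of the path, in electronic energy at B3LYP-D3(BJ)/def2-SVP in the gas phase. This step's reaction energy is better taken from ωB97M-V/def2-TZVP, which on the same geometries gives -42.7 kcal/mol.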